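Start with what is drawn. The reactant `OC[CH2:1][O:6][CH2:2][CH3:3]` is an ether: O6 carries an ethyl group, made of the methylene C2 and the methyl C3, and on its other side the methylene C1. C1 holds H1 and is joined to a hydroxymethyl group. The products are `[CH2-:2][O+:6]=[CH:1]CO` and methane, `[CH4:3]`. To get there, the methyl carbon must let go of its neighbour, so C3-C2 breaks. The hydrogen must leave its carbon, so C1-H1 breaks. The hydrogen lands on the methyl carbon, so C3-H1 forms. The atoms C1, H1, C3, C2 and O6 make up a ring of five atoms at the transition state. In the drawn product C1 is doubly bonded to a positively charged O6, and C2 is left with a negative formal charge.

What would one expect from these drawings alone? The forecaster reasoned that a carbanion beside a positively charged oxygen, with nothing to spread the charge (a mistake, since in this carbonyl ylide the negative charge is shared between C2 and C1), should make the product very costly. It reasoned that the transition state should therefore look like the product and lie late. The forecaster thought that the barrier should sit only somewhat above that costly product, and it expected a very large activation energy on those grounds. On the sequence, the forecaster argued that C1-H1 would have to stretch first to free the hydrogen, and that C3-H1 would become a real bond only once the methyl carbon had given up its old partner. The forecaster pictured the whole event as one continuous motion through a single transition state, and it expected no pause on the way.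

Now to the path itself. Two conventions are needed: energies are given in electronic energy at B3LYP-D3(BJ)/def2-SVP in the gas phase, unless something else is named, and a barrier is counted from the minimum at the reactant end of the path. Also, charges are IAO charges and bond orders are Wiberg bond orders in the IAO basis.

The place to look is the top of the path, where H1 sits between its two carbons and the methyl group is parting from C2. The calculation finds that at 56% of the stretch of the path in which the bonds change the electronic energy at B3LYP-D3(BJ)/def2-SVP in the gas phase is 92.0 kcal/mol above the minimum at the reactant end of the path, with C3-H1 at 1.36 Å (bond order 0.52), C3-C2 at 2.40 Å (0.38), C1-H1 at 1.43 Å (0.44). The calculation gives a barrier of 92.0 kcal/mol in electronic energy above the minimum at the reactant end of the path at B3LYP-D3(BJ)/def2-SVP in the gas phase. On the same geometry, a second method gives a barrier of 99.2 kcal/mol in electronic energy above the minimum at the reactant end of the path at ωB97M-V/def2-TZVP//B3LYP-D3(BJ)/def2-SVP in the gas phase. On the height of the climb, the blind forecast of 95.0 kcal/mol for the barrier in electronic energy above the minimum at the reactant end of the path at B3LYP-D3(BJ)/def2-SVP in the gas phase came out 3.0 kcal/mol too high.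

Where does this point stand among the bond changes? On that question, the blind forecast that the transition state would be late does not hold: judged by how far the bond changes have come, the transition state is central. As for the two bonds to H1, at the transition state, C1-H1 and C3-H1 are about equally far along. On the sequence, the blind forecast that C1-H1 would change before C3-H1 along the path stays open: the calculation does not settle it.

What remains is the product end, where methane should be a finished molecule and the other fragment is on its own. There the calculation finds that at 98% of the stretch of the path in which the bonds change the electronic energy at B3LYP-D3(BJ)/def2-SVP in the gas phase is 75.6 kcal/mol above the minimum at the reactant end of the path, with C3-H1 at 1.10 Å (bond order 0.91), C3-C2 at 2.75 Å (0.05), C1-H1 at 1.93 Å (0.06).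

Does the path pause anywhere between these points? On the course of the path, the blind forecast that the path would run in one stage holds: along the path the bonds change in one stage.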